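Six atoms make up the ring in which the bonds change, here as drawn for the ethyl member: `CC[C:3]([CH:1]=[CH2:5])=[CH2:2].FC(F)[CH:7]=[O:6]>>CC[C:3]1=[CH:1][CH2:5][C@@H:7](C(F)F)[O:6][CH2:2]1`. Going round it, they are C5, C1, C3, C2, O6 and C7. Two bonds form, C5-C7 and C2-O6. In the same step C5-C1 drops to a single bond, C3-C2 drops to a single bond, C7-O6 drops to a single bond, and C1-C3 rises to a double bond.

The partner in both reactions is `[O:6]=[CH:7]C(F)F`, and the one change lies in the diene: `[CH2:5]=[CH:1][C:3](=[CH2:2])C` carries a methyl group on C3, `[CH2:5]=[CH:1][C:3](=[CH2:2])CC` an ethyl group. No bond to a new atom forms at C3 itself. It is bonded directly to C2, which takes the new bond to O6, and it stands two bonds from C5, which takes the new bond to C7. Does one added carbon at this position change the barrier, and in which direction? Does anything at the reacting atoms differ between the two transition states?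

Throughout, the level is ωB97M-V/def2-TZVP//B3LYP-D3(BJ)/def2-SVP in the gas phase, the energies are given in electronic energy and a barrier is counted from the separated molecules, unless something else is named. In the calculation, going from the methyl member to the ethyl member lowers the barrier in electronic energy above the separated molecules at ωB97M-V/def2-TZVP//B3LYP-D3(BJ)/def2-SVP in the gas phase by 1.2 kcal/mol, from 21.3 kcal/mol to 20.1 kcal/mol.

Now the two transition states. That of the methyl member is exo, as is that of the ethyl member, with the difluoromethyl group as the reference. The bond to ask about next is C2-O6, on the atom beside the group, and then C5-C7. How long is each in the two members, and what charge sits on C2, O6, C5 and C7? For the charges, by bond order is meant the Wiberg bond order in the IAO basis, by charge the IAO charge, at B3LYP-D3(BJ)/def2-SVP. The two members are about the same in the C5-C7 distance, the C2-O6 distance, the charge on C5, the charge on C2, the charge on C7 and the charge on O6, all at the transition state.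

Where on the path do these structures stand? The transition state is early in both members. And where does the step end? For the two products, the reaction energy in electronic energy between the separate, relaxed molecules of the two sides at ωB97M-V/def2-TZVP//B3LYP-D3(BJ)/def2-SVP in the gas phase for the methyl member, -34.4 kcal/mol, and that for the ethyl member, -34.4 kcal/mol, are about the same. Returning to the barriers, the barrier in electronic energy above the separated molecules at B3LYP-D3(BJ)/def2-SVP in the gas phase for the ethyl member, 12.5 kcal/mol, is lower than that for the methyl member, 14.2 kcal/mol.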